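Question: for the step `COC(=O)O[C:1]1=[C:3](C)[C:10](=[O:6])[C:4](=[O:9])[O:7]1>>COC(=O)O[C:1]([C:3](C)=[C:10]=[O:6])=[O:7].[C-:4]#[O+:9]`, which bonds change, in what sequence do they change, and how high is the barrier?

Begin with what the drawing shows. C1 carries the methyl carbonate group through an oxygen atom, and it is joined to O7 and, by a double bond, to C3. C3 carries a methyl group and is joined to C10. C10 carries the carbonyl oxygen O6 and is joined to C4. C4 carries the carbonyl oxygen O9 and is joined to O7, which closes the ring. The two carbonyl groups therefore sit on neighbouring ring atoms, and the ring oxygen links C4 to the carbon that bears the carbonate. The reactant holds a five-membered ring of four carbons and one oxygen.

As drawn, from left to right, this step is a loss of carbon monoxide from a furan-2,3-dione to an alpha-oxoketene.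

On the right of the arrow stand an open chain and carbon monoxide. Two bonds break, O7-C4 and C4-C10, and C4 leaves with O9. In the chain, O7-C1 rises to a double bond, C10-C3 rises to a double bond, and C3-C1 drops to a single bond; in the departing carbon monoxide, C4-O9 rises to a triple bond. As drawn, C10 and O6 are the ketene end of the chain, while C1 and O7 are a carbonyl group bonded to the carbonate oxygen. C3 keeps its methyl group.

From these structures the forecaster reasoned that C4-C10, the bond between two carbonyl carbons, would be the weakest bond of the ring. It reasoned that the enol ester oxygen would push through the double bond from C1 to C3 and assist that cleavage. The forecaster concluded that C4-C10 should stretch first and that O7-C4 should lag. The forecaster argued that a closed-shell departing molecule and a single cyclic flow of electrons should give one transition state in one continuous stage. It expected that transition state to be central, with the ring partly opened and carbon monoxide not yet free. The forecaster reasoned that decarbonylations of such diones should need heating without being extreme, and it judged the height of the barrier from that.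

Now to the calculation, which has to settle where the saddle point lies, how the two bonds at C4 share out their change, and how high the energy stands at the top. Throughout what follows, energies are given in electronic energy at B3LYP-D3(BJ)/def2-SVP in the gas phase, unless something else is named, and a barrier is counted from the minimum at the reactant end of the path. Lengths come with bond orders, and bond orders are Wiberg bond orders in the IAO basis.

Where on the path does the transition state lie? The transition state lies at 48% of the stretch of the path in which the bonds change. The two bonds at C4 are the place to look at this point: 48% into the stretch of the path in which the bonds change, the electronic energy at B3LYP-D3(BJ)/def2-SVP in the gas phase stands at 21.6 kcal/mol above the minimum at the reactant end of the path; O7-C4 is 2.15 Å long (bond order 0.19), C4-C10 is 1.99 Å long (0.42).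

How high is the top of the climb? The step has a barrier of 21.6 kcal/mol in electronic energy above the minimum at the reactant end of the path at B3LYP-D3(BJ)/def2-SVP in the gas phase. Beside it stands a barrier of 21.3 kcal/mol in electronic energy above the minimum at the reactant end of the path at ωB97M-V/def2-TZVP//B3LYP-D3(BJ)/def2-SVP in the gas phase. On the height, the blind forecast of 34.0 kcal/mol for the barrier in electronic energy above the minimum at the reactant end of the path at B3LYP-D3(BJ)/def2-SVP in the gas phase lies 12.4 kcal/mol over the calculated value.

Do the two bonds at C4 change together or one after the other? O7-C4 is half changed at 20% of the stretch of the path in which the bonds change, and C4-C10 is half changed at 47% of that stretch. At the transition state, C4-C10 is less advanced than O7-C4. The blind forecast that C4-C10 would change before O7-C4 along the path does not hold: along the path O7-C4 changes before C4-C10. As for the place of the saddle point, the forecast that the transition state would be central does not hold: judged by how far the bond changes have come, the transition state is late. The forecast that the path would run in one stage holds: along the path the bonds change in one stage.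

Then the path goes on past the saddle point, and the atoms to watch are still C4 and its two partners, O7 and C10: 98% into the stretch of the path in which the bonds change, the electronic energy at B3LYP-D3(BJ)/def2-SVP in the gas phase stands at 15.1 kcal/mol above the minimum at the reactant end of the path; O7-C4 is 2.54 Å long (bond order 0.05), C4-C10 is 2.70 Å long (0.05). The point at 98% of that stretch is not the path's end: its energy stands 5.8 kcal/mol above the minimum at the product end of the path. The step carries a 9.3 kcal/mol reaction energy in electronic energy between the minima at the two ends of the path at B3LYP-D3(BJ)/def2-SVP in the gas phase.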